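Which bonds have to be made and which broken in `CN(C)[C:9](=[S:3])[O:4][CH2:2]/[CH:6]=[CH:1]/c1ccccc1F>>CN(C)[C:9]([S:3][C@@H:1](c1ccccc1F)[CH:6]=[CH2:2])=[O:4]`? S3-C1 forms and O4-C2 breaks. Around these two, the drawing asks for more: C9-O4 rises to a double bond and S3-C9 drops to a single bond, while C2-C6 rises to a double bond and C6-C1 drops to a single bond. The fluorinated benzene ring stays on C1 and the dimethylamino group stays on C9, and C1 is a stereocentre in the product as drawn. The step drawn here, read from left to right, is a [3,3] rearrangement of an O-allylic thiono compound to the S-allylic thiolo compound, drawn as one step. At the saddle point of the calculation the reacting atoms form a ring of six atoms, in a chair.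

A sceptic wants the question pinned down before anything is quoted. How high does the saddle point stand? Counted from which structure, in which kind of energy, at which level? Does the figure stay put when one of these changes?

The terms come ahead of any number: unless something else is named, barriers are counted from the reactant at its lowest located minimum and given in electronic energy, in the gas phase, at ωB97M-V/def2-TZVP//B3LYP-D3(BJ)/def2-SVP. On those terms the step has a barrier of 32.6 kcal/mol above the reactant at its lowest located minimum, in electronic energy at ωB97M-V/def2-TZVP//B3LYP-D3(BJ)/def2-SVP in the gas phase.

Now the kind of energy has to be questioned, one term at a time. What does zero-point energy do? The step then has a barrier of 31.1 kcal/mol above the reactant at its lowest located minimum, in electronic energy with zero-point energy at ωB97M-V/def2-TZVP//B3LYP-D3(BJ)/def2-SVP in the gas phase. Enthalpy is the next thing to ask about, and for it the calculation finds a barrier of 30.7 kcal/mol above the reactant at its lowest located minimum, in enthalpy at ωB97M-V/def2-TZVP//B3LYP-D3(BJ)/def2-SVP in the gas phase. And free energy? Its harmonic form brings a barrier of 33.2 kcal/mol above the reactant at its lowest located minimum, in free energy (harmonic, 1 atm) at ωB97M-V/def2-TZVP//B3LYP-D3(BJ)/def2-SVP in the gas phase. Do the low modes matter? Treated after Grimme, they bring a barrier of 32.3 kcal/mol above the reactant at its lowest located minimum, in free energy (low modes after Grimme, 1 atm) at ωB97M-V/def2-TZVP//B3LYP-D3(BJ)/def2-SVP in the gas phase.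

One choice is still hidden in a free energy. The standard state says at which concentration of each species a free energy is counted, a fixed pressure for a gas or a fixed molarity for a dissolved species. At the molar state the harmonic treatment comes to a barrier of 33.2 kcal/mol above the reactant at its lowest located minimum, in free energy (harmonic, 1 M) at ωB97M-V/def2-TZVP//B3LYP-D3(BJ)/def2-SVP in the gas phase. At that same state the low-mode treatment comes to a barrier of 32.3 kcal/mol above the reactant at its lowest located minimum, in free energy (low modes after Grimme, 1 M) at ωB97M-V/def2-TZVP//B3LYP-D3(BJ)/def2-SVP in the gas phase.

What remains is the level of theory, with the structures held fixed. On the geometries optimised at B3LYP-D3(BJ)/def2-SVP, the saddle point's and those of the minima on both sides, the barrier in electronic energy above the reactant at its lowest located minimum in the gas phase comes to 26.4 kcal/mol at B3LYP-D3(BJ)/def2-SVP, 25.5 kcal/mol at B3LYP-D3(BJ)/6-31G(d), 24.6 kcal/mol at B3LYP-D3(BJ)/def2-TZVP, 34.9 kcal/mol at M06-2X/def2-TZVP and 32.6 kcal/mol at ωB97M-V/def2-TZVP. How far does each stand from the level that made the geometries? Taking them in turn, set against B3LYP-D3(BJ)/def2-SVP, B3LYP-D3(BJ)/6-31G(d)//B3LYP-D3(BJ)/def2-SVP moves the barrier, counted from the reactant at its lowest located minimum, by 0.9 kcal/mol: the two values count as about the same; both barriers are in electronic energy in the gas phase. For the second, set against B3LYP-D3(BJ)/def2-SVP, B3LYP-D3(BJ)/def2-TZVP//B3LYP-D3(BJ)/def2-SVP lowers the barrier, counted from the reactant at its lowest located minimum, by 1.8 kcal/mol; both barriers are in electronic energy in the gas phase. For the third, set against B3LYP-D3(BJ)/def2-SVP, M06-2X/def2-TZVP//B3LYP-D3(BJ)/def2-SVP raises the barrier, counted from the reactant at its lowest located minimum, by 8.5 kcal/mol; both barriers are in electronic energy in the gas phase.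

Where does the step lead? The path closes with a reaction energy of -5.9 kcal/mol between the minima at the two ends of the path, in electronic energy at B3LYP-D3(BJ)/def2-SVP in the gas phase. It also closes with a reaction energy of -8.9 kcal/mol between the minima at the two ends of the path, in electronic energy at ωB97M-V/def2-TZVP//B3LYP-D3(BJ)/def2-SVP in the gas phase.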